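What sits on the atoms that react? In the azimine `C/[N:1]=[N+:6](\C)[N-:8]c1ccc(F)cc1`, N1 bears a methyl group and is joined by a double bond to N6. N6 bears a further methyl group and a formal positive charge, and a single bond links it to N8. N8 bears a formal negative charge and a phenyl ring with fluorine para to the nitrogen.

And on the other partner? The alkyne `Br[C:3]#[CH:7]` has two carbons joined by a triple bond. C3 bears bromine and C7 bears hydrogen.

What is the step as drawn? The reaction reads `C/[N:1]=[N+:6](\C)[N-:8]c1ccc(F)cc1.Br[C:3]#[CH:7]>>C[N:1]1[N:6](C)[N:8](c2ccc(F)cc2)[CH:7]=[C:3]1Br`

As drawn, from left to right, this step is a 1,3-dipolar cycloaddition of an azimine to an alkyne.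

Which bonds are new on the product side? There are two, N1-C3 and N8-C7. The new bond N1-C3 joins the nitrogen with the methyl group to the carbon with the bromine. The new bond N8-C7 joins the nitrogen with the aryl group to the carbon with the hydrogen.

Which bonds are gone? No bond breaks as drawn, and no atom leaves its partner. N1-N6 drops to a single bond, and C3-C7 drops to a double bond. The formal charges on N6 and N8 are absent from the product side.

What stands on the product side? The product `C[N:1]1[N:6](C)[N:8](c2ccc(F)cc2)[CH:7]=[C:3]1Br` is an uncharged five-membered ring: N1, N6 and N8 stand in a chain, and C7 and C3 complete the ring.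

Both levels are run on one set of geometries, from B3LYP-D3(BJ)/def2-SVP; by reaction energy is meant the difference between the separate, relaxed molecules of the two sides; the energies are electronic, in the gas phase.

From B3LYP/def2-SVP to B3LYP-D3(BJ)/def2-SVP this step's reaction energy goes from -51.7 kcal/mol to -59.9 kcal/mol: a shift of -8.2 kcal/mol.

Among the 413 steps counted for this class, the median shift is -8.1 kcal/mol, with eight of ten between -9.8 kcal/mol and -6.8 kcal/mol; this step, one of those counted, lies inside that span.

Given a further step of the class, take 8.1 kcal/mol off its reaction energy at B3LYP/def2-SVP to estimate the one at B3LYP-D3(BJ)/def2-SVP; the margin is 1.7 kcal/mol (how far the span above reaches from its median); such a margin covers the move from one level to the other and says nothing of the error left at the second.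

Applied to this step, the rule turns -51.7 kcal/mol into -59.8 kcal/mol (less 8.1 kcal/mol), where B3LYP-D3(BJ)/def2-SVP gives -59.9 kcal/mol, a gap of 0.1 kcal/mol, inside the margin.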